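Name the bonds that have to be made here, by their labels, and read them off this step: `C/[N:1]=[N+:7](\C)[N-:8]c1c(F)c(F)c(F)c(F)c1F.C[C:5]#[CH:6]>>C[N:1]1[N:7](C)[N:8](c2c(F)c(F)c(F)c(F)c2F)[C:5](C)=[CH:6]1`. The step drawn here, read from left to right, is a 1,3-dipolar cycloaddition of an azimine to an alkyne.

Which bonds do you have to make? N1-C6 forms and N8-C5 forms, and these are the two new bonds of the product side. Which bonds are gone? As drawn, none is lost outright. What you see instead is N1-N7, which drops to a single bond, and the link between C5 and C6, a triple bond on the left and a double bond on the right.

Now the molecules. You have two on the left. The first is the azimine, a chain of three nitrogens: N1 carries a methyl group, N7 carries a second methyl group and a formal positive charge, and N8 carries a formal negative charge and a pentafluorophenyl ring. The second is propyne, where C5 bears a methyl group and C6 bears a hydrogen. What do you have on the right? One neutral molecule, a five-membered ring of three nitrogens and two carbons. Which end of the alkyne meets which end of the chain? The hydrogen-bearing C6 is bonded to the methyl-bearing N1, and the methyl-bearing C5 is bonded to N8, the nitrogen with the pentafluorophenyl ring.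

All energies are electronic energies in the gas phase; each reaction energy is taken between the separate, relaxed molecules of the two sides; the geometries come from B3LYP-D3(BJ)/def2-SVP and stay the same at both levels.

For this step the calculation gives a reaction energy of -45.4 kcal/mol at B3LYP/def2-SVP and of -54.0 kcal/mol at B3LYP-D3(BJ)/def2-SVP: the reaction energy shifts by -8.6 kcal/mol.

Over 413 counted steps of this class, the same change of level shifts the reaction energy by -8.1 kcal/mol in the median, by -9.8 kcal/mol to -6.8 kcal/mol in eight of ten; this step is among those counted and lies inside that span.

On a further step of the class, take 8.1 kcal/mol off its reaction energy at B3LYP/def2-SVP to estimate the one at B3LYP-D3(BJ)/def2-SVP, allowing 1.7 kcal/mol, as far as that span reaches from the median; the margin tells how well the one level can stand in for the other in this class, not how accurate either is.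

On this step: -45.4 kcal/mol less 8.1 kcal/mol gives -53.5 kcal/mol, against -54.0 kcal/mol at B3LYP-D3(BJ)/def2-SVP; 0.5 kcal/mol apart, inside the margin.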